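We begin with what the forecaster has on the board: the structures, the bonds that change, the level, the medium and the questions asked, while every number of the calculation stays hidden from it. So let us draw the step as it sees it: `CCC[CH2:5][CH2:9][N+:8](C)(C)[CH2-:4]>>C[N:8](C)[CH3:4].CCC[CH:5]=[CH2:9]`.

The step drawn here, read from left to right, is an alpha',beta elimination of a free ammonium ylide over five centres, the ylide carbon taking the beta hydrogen, giving an alkene and a tertiary amine.

We read the structure from left to right. C4 carries the negative formal charge and N8 the positive one. N8 also holds two methyl groups and C9. C9 is joined to C5, and C5 carries H5 and a propyl chain. Across the arrow, H5-C4 forms, H5-C5 breaks, C9-N8 breaks, and C5-C9 rises to a double bond. The amine leaves as one product and the alkene remains as the other.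

Now we follow the forecaster from these structures alone. The forecaster reasoned that C4 would pluck H5 from C5 while C9-N8 would come apart. The forecaster judged the ylide to be strongly basic and high in energy, and it expected the neutral amine and the simple alkene to lie far below it. The forecaster concluded that so strong a driving force should bring an early transition state, with H5 still closer to C5 than to C4. The forecaster reasoned that a carbon-to-carbon transfer along a constrained, bent path should keep both distances to H5 well beyond normal bond lengths. It expected the breaking H5-C5 distance to be the shorter of the two. For the barrier, the forecaster reasoned that proton transfer between carbons should be intrinsically sluggish and that the constrained approach should add to the climb. It also thought the propyl group on C5 would trim the barrier slightly as a mild donor.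

With that reasoning on the board, we open the calculation. The level is ωB97M-V/def2-TZVP//B3LYP-D3(BJ)/def2-SVP in the gas phase and the energies are given in free energy (low modes after Grimme, 1 M), unless something else is named; a barrier is counted from the minimum at the reactant end of the path.

We take the whole step to begin with, which carries a reaction energy in free energy (low modes after Grimme, 1 M) between the minima at the two ends of the path at ωB97M-V/def2-TZVP//B3LYP-D3(BJ)/def2-SVP in the gas phase that comes to -46.0 kcal/mol. How high is the climb on the way there? The calculation gives a barrier of 13.9 kcal/mol in free energy (low modes after Grimme, 1 M) above the minimum at the reactant end of the path at ωB97M-V/def2-TZVP//B3LYP-D3(BJ)/def2-SVP in the gas phase. The blind forecast of 22.0 kcal/mol for the barrier in free energy (low modes after Grimme, 1 M) above the minimum at the reactant end of the path at ωB97M-V/def2-TZVP//B3LYP-D3(BJ)/def2-SVP in the gas phase came out 8.1 kcal/mol too high.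

Next we look at the hydrogen in transit. The bond that must break starts with an H5-C5 distance of 1.10 Å at the reactant end of the path, and next comes an H5-C5 distance of 1.13 Å at the transition state. The forecast of 1.30 Å for H5-C5 came out 0.17 Å too long.

For the bond that must form, the optimised structures have an H5-C4 distance of 1.10 Å at the product end of the path and an H5-C4 distance of 2.20 Å at the transition state. The forecast of 1.45 Å for H5-C4 came out 0.75 Å too short.

The third bond on our list joins the alkyl chain to nitrogen. C9-N8 starts with a C9-N8 distance of 1.53 Å at the reactant end of the path, and then we reach a C9-N8 distance of 1.97 Å at the transition state.

Distances are one view of the bonds, and electrons give us another. Charges are IAO charges and bond orders are Wiberg bond orders in the IAO basis, at B3LYP-D3(BJ)/def2-SVP. Around the hydrogen we find a bond order of 0.86 for H5-C5 at the transition state and a bond order of 0.08 for H5-C4. On the heavy-atom side, the structure has a bond order of 0.51 for C9-N8 and a bond order of 1.10 for C5-C9.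

Let us look at the two carbons at the ends of the action. The carbon receiving the hydrogen carries a charge of -0.68 e on C4 at the reactant end of the path and a charge of -0.50 e on C4 at the transition state. On the carbon leaving nitrogen we see a charge of -0.14 e on C9 at the reactant end of the path and a charge of -0.29 e on C9 at the transition state.

How far has each bond come? We start with the hydrogen: H5-C4 has covered 7% of the way to its product bond order, and H5-C5 has covered 7% of the way to its product bond order. For the bond to nitrogen, C9-N8 has covered 45% of the way to its product bond order. Across the three, on average the three forming and breaking bonds stand at 20% of their change in bond order. The blind forecast that the transition state would be early holds: this is an early transition state.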